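What does this step do to the two molecules, bond by bond?

Start with the drawing, `N#C[C:4]([CH:5]=[CH2:9])=[CH2:3].C1CC1[CH:7]=[O:8]>>N#C[C:4]1=[CH:5][CH2:9][O:8][C@H:7](C2CC2)[CH2:3]1`: a cyano group sits on C4, and a cyclopropyl group sits on C7. As drawn, from left to right, this step is a hetero-Diels-Alder reaction of a diene with a heterodienophile. On the left, the diene `[CH2:9]=[CH:5][C:4](=[CH2:3])C#N` is an open chain of four carbons, C3, C4, C5 and C9, with double bonds C3-C4 and C5-C9 at its two ends. C3 and C9 are its methylene ends, and C5 carries one hydrogen. The heterodienophile `[O:8]=[CH:7]C1CC1` is an aldehyde, in which C7 carries one hydrogen and is double-bonded to O8. On the right stands one molecule, `N#C[C:4]1=[CH:5][CH2:9][O:8][C@H:7](C2CC2)[CH2:3]1`, a six-membered ring of five carbons and one oxygen. Two bonds are new there: C3-C7 forms, linking a methylene end to the aldehyde carbon, and C9-O8 forms, linking the other methylene end to the oxygen. C7-O8 drops to a single bond, C3-C4 drops to a single bond, C5-C9 drops to a single bond, and C4-C5 rises to a double bond. C7, drawn with a defined configuration, now bears a hydrogen, the cyclopropyl group, O8 and C3.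

The geometries come from B3LYP-D3(BJ)/def2-SVP and stay the same at both levels; by reaction energy is meant the difference between the separate, relaxed molecules of the two sides; the energies are electronic, in the gas phase. This step's reaction energy is -19.8 kcal/mol at B3LYP/def2-SVP and -25.2 kcal/mol at B3LYP-D3(BJ)/def2-SVP, a shift of -5.4 kcal/mol. Among the 648 steps counted for this class, the median shift is -6.7 kcal/mol, with eight of ten between -8.3 kcal/mol and -5.1 kcal/mol; this step, one of those counted, lies inside that span. Given a further step of the class, its reaction energy at B3LYP/def2-SVP less 6.7 kcal/mol stands for the one at B3LYP-D3(BJ)/def2-SVP; the margin is 1.6 kcal/mol, as far as that span reaches from the median; the margin is on the shift between the two levels alone, not on how accurate either level is. This step by the rule: -19.8 kcal/mol less 6.7 kcal/mol comes to -26.5 kcal/mol; at B3LYP-D3(BJ)/def2-SVP the calculation gives -25.2 kcal/mol; the difference, 1.3 kcal/mol, is inside the margin.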